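`C/[CH:5]=[N+:8](/C)[O-:3].FC[C:2]#[CH:1]>>C[C@@H:5]1[N:8](C)[O:3][C:2](CF)=[CH:1]1`

`C=C/[CH:5]=[N+:8](/C)[O-:3].FC[C:2]#[CH:1]>>C=C[C@H:5]1[N:8](C)[O:3][C:2](CF)=[CH:1]1`

As drawn, from left to right, either reaction is a 1,3-dipolar cycloaddition of a nitrone to an alkyne.

Same in both the methyl member and the vinyl member: the alkyne partner and the core of the nitrone. The alkyne has a terminal carbon, C1, which carries one hydrogen and is triple-bonded to C2; C2 bears a fluoromethyl group. The nitrone core is a chain of three atoms, C5, N8 and O3. C5 is double-bonded to N8, N8 carries a methyl group and the formal positive charge, and O3 is singly bonded to N8 and carries the formal negative charge. Two bonds form in each reaction: C5-C1 and O3-C2. C5-N8 drops to a single bond, and C1-C2 drops to a double bond. The one changed group sits on C5, an atom that gains a bond: a methyl group in the methyl member, a vinyl group in the vinyl member. C5 also keeps its one hydrogen. Each product is a neutral five-membered ring of C5, N8, O3, C2 and C1, with a double bond between C1 and C2, the fluoromethyl group on C2 and the methyl group on N8. C5 is now a stereocentre carrying the changed group. The vinyl group's own double bond is drawn intact in the vinyl member's product.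

A gap is called only where it is larger than 1.0 kcal/mol; the geometries come from B3LYP-D3(BJ)/def2-SVP for both levels; electronic energy and the gas phase hold for every barrier here; for either member a barrier is the height above the separated molecules.

At B3LYP/def2-SVP, the methyl member has a barrier of 12.3 kcal/mol and the vinyl member one of 14.7 kcal/mol: the methyl member has the lower one, by 2.4 kcal/mol.

At B3LYP-D3(BJ)/def2-SVP one finds a barrier of 5.8 kcal/mol for the methyl member and of 8.0 kcal/mol for the vinyl member; the gap is 2.2 kcal/mol, and the lower barrier is the methyl member's.

The change from B3LYP/def2-SVP to B3LYP-D3(BJ)/def2-SVP moves the methyl member's barrier by -6.5 kcal/mol and the vinyl member's by -6.7 kcal/mol; the gap, the vinyl member's barrier less the methyl member's, goes from +2.4 kcal/mol to +2.2 kcal/mol: a move of 0.2 kcal/mol.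

Among 266 counted pairs that 274 reactions of the class form, the median size of a barrier's move is 7.4 kcal/mol, that of a gap's move 0.6 kcal/mol; 1.1 kcal/mol or less holds for eight of ten gaps; of the 181 pairs whose gap is called at B3LYP/def2-SVP, the order is kept at B3LYP-D3(BJ)/def2-SVP by 157, turned round by 2 and too close to call for 22; the count holds this pair too.

Should a further pair of this class come up, the gap at B3LYP-D3(BJ)/def2-SVP is usually found within 1.1 kcal/mol of the gap at B3LYP/def2-SVP; a single barrier is another matter: its median move, 7.4 kcal/mol, is at least twice the gap's, 0.6 kcal/mol; these numbers leave aside how near either level comes to the truth.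

This pair's gap moves by 0.2 kcal/mol, within the 1.1 kcal/mol that eight of ten keep; the methyl member has the lower barrier at B3LYP/def2-SVP and at B3LYP-D3(BJ)/def2-SVP alike: the order holds.

How often such an estimate holds was counted on some computed cases of the class; for further cases it may hold less often.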